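`N#CC[N:4]=[N+:2]=[N-:9].COC(=O)C[C:6]#[CH:8]>>COC(=O)C[c:6]1[n:4](CC#N)[n:2][n:9][cH:8]1`

`CC(C)[N:4]=[N+:2]=[N-:9].COC(=O)C[C:6]#[CH:8]>>COC(=O)C[c:6]1[n:4](C(C)C)[n:2][n:9][cH:8]1`

The two reactions shown share their class: either one, taken from left to right as drawn, is a 1,3-dipolar cycloaddition of an azide to an alkyne.

Same in both reactions: the alkyne, whose C6 carries a methylene linked to the methyl ester group and whose C8 carries hydrogen, and the azide chain N4, N2, N9 that meets it. Left-hand side, each member: two separate molecules, an organic azide and that alkyne. Right-hand side, each member: one molecule, a triazole, with a ring of five atoms running N4, N2, N9, C8, C6. Two bonds form, the same two in both members: N4-C6 and N9-C8. No bond breaks as drawn, so no pair of bonded atoms comes apart. What is gone is the triple bond between C6 and C8 and the open azide chain; both atoms of the old triple bond and all three nitrogens now stand in the ring. One group differs. In the cyanomethyl member, N4 carries a methylene bearing the cyano group. In the isopropyl member, N4 carries a carbon bearing two methyl groups. On both sides of each reaction, that group stands directly on N4, an atom whose bonds change. On the right-hand side, N4 is the ring nitrogen bonded to C6, so the group stands next to the ring carbon with the ester chain.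

In the solvent model no structure is relaxed again: reactants and products stand as optimised in the gas phase; a difference of 1.0 kcal/mol or less is too close to call; above that, the lower reaction energy is the more negative or less positive one; only the medium changes; the reaction energies stay electronic and at B3LYP-D3(BJ)/def2-SVP; a reaction energy is, for both members, the difference between the separate, relaxed molecules of the two sides, left-hand side subtracted from right-hand side.

The cyanomethyl member's reaction energy in the gas phase amounts to -79.7 kcal/mol, the isopropyl member's to -77.9 kcal/mol; the two differ by 1.8 kcal/mol, with the cyanomethyl member the lower.

The reaction energies in a conductor-like polarizable continuum model of toluene are -78.4 kcal/mol (the cyanomethyl member) and -78.1 kcal/mol (the isopropyl member); with a difference of 0.3 kcal/mol no lower member is named.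

The isopropyl member's reaction energy less the cyanomethyl member's equals the energy of an exchange on paper, in which the isopropyl member's reaction runs forwards and the cyanomethyl member's backwards.

The cyanomethyl member's reaction energy shifts by +1.3 kcal/mol between the gas phase and the conductor-like model of toluene; the isopropyl member's shifts by -0.2 kcal/mol: the difference goes from +1.8 kcal/mol to +0.3 kcal/mol, a change of 1.5 kcal/mol.

The count for this class covers 420 pairs built from 327 reactions: a pair's difference changes by a median of 0.2 kcal/mol, against 0.6 kcal/mol for a reaction energy alone, both as sizes; in eight pairs out of ten the change is 0.6 kcal/mol or less; of 264 pairs with a lower member in the gas phase, that member is still the lower in the conductor-like model of toluene in 237, the other one in none, and the call is too close in 27; that count includes this pair.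

Given a further pair from this class, take the difference in the conductor-like model of toluene to be its value in the gas phase: within 0.6 kcal/mol of that value eight times out of ten; the ranking is kept in 237 of 264 ranked pairs; one reaction energy alone shifts by 0.6 kcal/mol in the median, at least double the 0.2 kcal/mol of a difference; what is measured is the change of medium, not the error of the continuum model.

Held against that rule, this pair's difference changes by 1.5 kcal/mol, outside the rule's 0.6 kcal/mol; the cyanomethyl member lies lower in the gas phase, while in the conductor-like model of toluene no lower member can be named.

How often such an estimate holds was counted on some computed cases of the class; for further cases it may hold less often.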